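`C#[C:2][CH2:4][CH:1](C)[C:9](C)=O`

The ring of reacting atoms at the saddle point of this step has four atoms, C1, C4, C2 and C9, taken in that order round it, and the step as drawn is `C#[C:2][CH2:4][CH:1](C)[C:9](C)=O>>C[CH:1]=[CH2:4].C#[C:2][C:9](C)=O`. A class here gathers steps in which the same bonds change; in this step a carbon-carbon bond forms, two carbon-carbon bonds break and a carbon-carbon single bond becomes a double bond; its fellow members are steps that start from one molecule, from two public data sets, recomputed here. Membership goes by the changing bonds and by which of them share an atom, not by what else the molecule bears; the largest member has 10 non-hydrogen atoms. The reactant is an open-chain ketone with a terminal alkyne at the other end of its chain. All four reacting atoms are carbon. C9 is the carbonyl carbon; besides its oxygen it bears a methyl group and is bonded to C1. C1 is a methine carbon with one hydrogen and a methyl group of its own, and its remaining bond runs to C4. C4 is a methylene carbon that links C1 to C2. C2 is the inner carbon of the alkyne, triple-bonded to an unlabelled terminal carbon that bears the alkyne hydrogen. In the step, C1-C9 breaks and C4-C2 breaks. These are the two single bonds that hold the C1-C4 unit in the chain. C1-C4 rises to a double bond, and the new alkene is propene, with the methyl group and one hydrogen on C1 and two hydrogens on C4. C9-C2 forms, a new bond that joins the carbonyl carbon directly to the alkyne carbon. The second product is a ketone in which C9 bears the oxygen, the methyl group and C2. The two barriers told here count from the minimum at the reactant end of the path; in this class one molecule passes through the saddle point; all at B3LYP-D3(BJ)/def2-SVP, geometries and harmonic frequencies too, as an ideal gas at 298.15 K and 1 atm. To the electronic barrier are added the changes in zero-point energy and thermal enthalpy and the entropy term, which is minus the temperature times the change in entropy. This step's barrier goes from 86.7 kcal/mol in electronic energy to 84.4 kcal/mol in free energy: by -2.3 kcal/mol. Counted over 406 of the class's steps, the correction has a median of -2.1 kcal/mol; the middle four fifths reach from -3.5 kcal/mol to -1.0 kcal/mol; the step told here lies inside that range. To estimate a further step of this class, take 2.1 kcal/mol off its electronic barrier and expect to be within 1.4 kcal/mol, as for at least four in five counted steps. The rule's answer for this step is 84.6 kcal/mol, the calculated barrier 84.4 kcal/mol; they part by 0.2 kcal/mol: inside the margin.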